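How far along its path does the saddle point of this step lie, and where does the step stand among the steps of its class?

In the reactant, `C[B:4](C)[CH2:6]/[CH:9]=[CH:5]/CC#N`, the boron atom B4 carries two methyl groups and the methylene carbon C6. C6 is bonded to C9, and C9 is joined by a double bond to C5. C5 carries one hydrogen and a cyanomethyl group, a methylene unit that ends in the cyano group, which places the cyano group one carbon away from the reacting atoms. C9 carries one hydrogen and C6 two, and neither bears any further group. In the product, `C[B:4](C)[C@H:5](CC#N)[CH:9]=[CH2:6]`, B4 still carries its two methyl groups, but its third carbon is now C5. C5 there holds boron, hydrogen, the cyanomethyl group and C9, four different groups, and it is drawn as a stereocentre. C9 keeps its one hydrogen and is joined by a double bond to C6, which has become a terminal methylene end with two hydrogens. The two molecules are isomers: the same atoms appear on both sides, and neither the methyl groups nor the cyanomethyl group change their point of attachment.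

The step drawn here, read from left to right, is a 1,3-borotropic shift of an allylboron compound.

Reading the structures from left to right, B4-C5 forms and B4-C6 breaks in the same step. C6-C9 rises to a double bond, and C9-C5 drops to a single bond. One bond therefore forms and one breaks, while two others change their order. Both bonds that are made or broken end at B4, and the carbon atoms they join it to, C5 and C6, are the two ends of the allyl unit, with C9 as its middle carbon. C9 stays bonded to both of them throughout. Boron thus passes from a carbon that has one carbon neighbour, C6, to a carbon that has two, C5. The cyanomethyl group, drawn on the alkene end in the reactant, stands on the boron-bearing carbon in the product. What the structures leave open is where on the path between these two molecules the saddle point lies, and the answer is a matter of how far the changing bonds have come there.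

Counted from the minimum at the reactant end of the path, the energies are electronic, at B3LYP-D3(BJ)/def2-SVP in the gas phase; how far a bond has come is measured by the share made of its change in Wiberg bond order from end to end of the path. The step has a barrier of 14.8 kcal/mol and a reaction energy of +1.6 kcal/mol. The saddle point has B4-C5 at 1.82 Å (bond order 0.59) and B4-C6 at 1.83 Å (bond order 0.58). At the saddle point the two forming and breaking bonds have come 51% of their way on the mean; its class, 135 steps computed alike, has a median of 54%, with eight of ten from 49% to 59%: this step lies inside that span. These steps split at their median reaction energy, +4.5 kcal/mol: the less uphill half has its saddle points at a median of 52%, the other half at 54%: 2 points apart, the less uphill half the less far along, but step by step the tie is weak (a correlation of +0.49 between reaction energy and progress; under +0.50): in this class the two halves do not part clearly; this step is of the less uphill half. Its class beside two others computed alike, in the order of their median reaction energies; each gives that median and the median of how far the bonds have come at the saddle points: 44 steps of the kind an uncatalysed four-centre hydrosilylation of a carbonyl group: -36.5 kcal/mol, 42%; 97 steps of the kind a [3,3]-sigmatropic rearrangement of an allylic imidate to an amide (the Overman type): -19.2 kcal/mol, 45%; this step's own class, 135 steps: +4.5 kcal/mol, 54%. Within 5 points of the median of this step's class: there lie eight of ten or more of its steps, and so much a next step of the class has to allow for.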